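How far does the barrier of this step depend on the level of theory: `CC[c:9]1o[cH:4][cH:1][cH:2]1.C/[N:5]=[CH:8]/c1ccoc1>>CC[C@:9]12O[C@H:4]([CH:1]=[CH:2]1)[C@H:8](c1ccoc1)[N:5]2C`?

Let us start with the bonds. Two bonds have to form, C4-C8 and C9-N5. C8-N5 drops to a single bond, as do C4-C1 and C2-C9, and C1-C2 rises to a double bond. Now read the partners. The five-membered ring carries the ethyl group on C9, and its oxygen links C9 to C4. The other partner has a methyl group on N5 and a second five-membered ring on C8. In the product, that oxygen bridges C9 and C4, and C9 holds both the ethyl group and N5.

The step drawn here, read from left to right, is a hetero-Diels-Alder reaction of a diene with a heterodienophile.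

At the saddle point the reacting atoms form a ring of six atoms, and the shape is endo. That saddle point and the minima on both sides were optimised at B3LYP-D3(BJ)/def2-SVP in gas phase. Every other level is a single point on those geometries. This leaves three open questions. How high is the barrier at each level? What sign does the reaction energy take? Which way does each level shift the barrier, and by how much?

Here the level is B3LYP-D3(BJ)/def2-SVP in the gas phase, energies are told in electronic energy and a barrier is measured from the separated molecules, save where something else is named. Take the geometry's own level to begin with: the climb comes to a 29.2 kcal/mol barrier above the separated molecules, in electronic energy at B3LYP-D3(BJ)/def2-SVP in the gas phase. The first single point returns a 28.0 kcal/mol barrier above the separated molecules, in electronic energy at M06-2X/6-31G(d)//B3LYP-D3(BJ)/def2-SVP in the gas phase. The second one brings a 32.0 kcal/mol barrier above the separated molecules, in electronic energy at M06-2X/def2-TZVP//B3LYP-D3(BJ)/def2-SVP in the gas phase. With the third, the calculation arrives at a 29.6 kcal/mol barrier above the separated molecules, in electronic energy at ωB97X-D/def2-SVP//B3LYP-D3(BJ)/def2-SVP in the gas phase.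

Now look at the two ends of the path, in the same order of levels. The geometry's own level yields a reaction energy of 4.0 kcal/mol between the separate, relaxed molecules of the two sides, in electronic energy at B3LYP-D3(BJ)/def2-SVP in the gas phase. The first single point has a reaction energy of -2.0 kcal/mol between the separate, relaxed molecules of the two sides, in electronic energy at M06-2X/6-31G(d)//B3LYP-D3(BJ)/def2-SVP in the gas phase. Next comes a reaction energy of 2.6 kcal/mol between the separate, relaxed molecules of the two sides, in electronic energy at M06-2X/def2-TZVP//B3LYP-D3(BJ)/def2-SVP in the gas phase. The last entry is a reaction energy of -3.1 kcal/mol between the separate, relaxed molecules of the two sides, in electronic energy at ωB97X-D/def2-SVP//B3LYP-D3(BJ)/def2-SVP in the gas phase.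

That leaves the shifts of the barrier, taken one level at a time. Going from B3LYP-D3(BJ)/def2-SVP to M06-2X/6-31G(d)//B3LYP-D3(BJ)/def2-SVP, in electronic energy in the gas phase, lowers the barrier, counted from the separated molecules, by 1.2 kcal/mol. For the second single point, going from B3LYP-D3(BJ)/def2-SVP to M06-2X/def2-TZVP//B3LYP-D3(BJ)/def2-SVP, in electronic energy in the gas phase, raises the barrier, counted from the separated molecules, by 2.8 kcal/mol. For the third, going from B3LYP-D3(BJ)/def2-SVP to ωB97X-D/def2-SVP//B3LYP-D3(BJ)/def2-SVP, in electronic energy in the gas phase, moves the barrier, counted from the separated molecules, by 0.4 kcal/mol: the two values count as about the same.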